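In `CC[C:4](=O)[N:1](C)/[CH:3]=[N:8]/c1cccc(Cl)c1>>CC[C:4](=O)[N:8](c1cccc(Cl)c1)/[CH:3]=[N:1]/C`, C4-N8 forms and C4-N1 breaks. The carbonyl carbon C4, with its ethyl group, leaves N1, the nitrogen that bears the methyl group, and ends on N8, the nitrogen that bears the chlorophenyl group. The drawing asks for a change at C3 as well: N1-C3 rises to a double bond, and C3-N8 drops to a single bond. C3 keeps its hydrogen and stays between the two nitrogens. The step drawn here, read from left to right, is a 1,3-shift of an acyl group between the two nitrogens of an amidine.

What has to be known before any height for this step means anything? To begin with, where the structures come from. The saddle point and the minima on both sides were optimised at B3LYP-D3(BJ)/def2-SVP, and each remaining level in this text is a single point on those structures. Two questions stay open. How high is the step at the level of its own structures? And how far does that number differ at the remaining levels?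

Unless something else is named, barriers are counted from the reactant at its lowest located minimum and given in electronic energy, in the gas phase, at B3LYP-D3(BJ)/def2-SVP. For the height of this step, the calculation has a barrier of 38.8 kcal/mol above the reactant at its lowest located minimum, in electronic energy at B3LYP-D3(BJ)/def2-SVP in the gas phase. The two ends need their own number, and the step carries a 9.2 kcal/mol reaction energy between the reactant and the product, each at its lowest located minimum, in electronic energy at B3LYP-D3(BJ)/def2-SVP in the gas phase.

A sceptic now asks what belongs to this level alone. The next single point brings a different functional and a different basis set. It yields a barrier of 42.5 kcal/mol above the reactant at its lowest located minimum, in electronic energy at M06-2X/def2-TZVP//B3LYP-D3(BJ)/def2-SVP in the gas phase. For the two ends, the same structures carry a 9.6 kcal/mol reaction energy between the reactant and the product, each at its lowest located minimum, in electronic energy at M06-2X/def2-TZVP//B3LYP-D3(BJ)/def2-SVP in the gas phase. How large is the shift? With B3LYP-D3(BJ)/def2-SVP as the reference, M06-2X/def2-TZVP//B3LYP-D3(BJ)/def2-SVP gives a barrier, counted from the reactant at its lowest located minimum, that is 3.7 kcal/mol higher, in electronic energy in the gas phase.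

One single point remains, with the basis set of the previous one and a third functional. What height comes out there? The calculation reports a barrier of 38.2 kcal/mol above the reactant at its lowest located minimum, in electronic energy at PBE0-D3(BJ)/def2-TZVP//B3LYP-D3(BJ)/def2-SVP in the gas phase. For the two ends, this single point has a 10.0 kcal/mol reaction energy between the reactant and the product, each at its lowest located minimum, in electronic energy at PBE0-D3(BJ)/def2-TZVP//B3LYP-D3(BJ)/def2-SVP in the gas phase. And the shift? With B3LYP-D3(BJ)/def2-SVP as the reference, PBE0-D3(BJ)/def2-TZVP//B3LYP-D3(BJ)/def2-SVP moves the barrier, counted from the reactant at its lowest located minimum, by no more than 0.6 kcal/mol, in electronic energy in the gas phase: the two values count as about the same.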